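`[Au+:1]<-1(<-[C:5](c2c(cc(cc2)/C=C/c2cc(C(OCC)=O)no2)[NH2:3])#[C:2]1C)<-[P:4](c1ccccc1)(c1ccccc1)c1ccccc1`

The groups next to Au1 come first, and the step looks like this: `[Au+:1]<-1(<-[C:5](c2c(cc(cc2)/C=C/c2cc(C(OCC)=O)no2)[NH2:3])#[C:2]1C)<-[P:4](c1ccccc1)(c1ccccc1)c1ccccc1>>[Au:1](<-[P:4](c1ccccc1)(c1ccccc1)c1ccccc1)[C:5]1c2c(cc(/C=C/c3onc(c3)C(=O)OCC)cc2)[NH2+:3][C:2]=1C`. In the starting complex Au1 bears triphenylphosphine. Its other neighbours are the alkyne carbons C5 and C2, held side-on; C2 carries a methyl group and C5 sits on a benzene ring. The neural network potential OrbMol v2 gave both energies and geometries. The amino group N3 sits on the ring carbon next door to the one carrying C5, and further round the same ring an alkene links to an isoxazole with an ethyl ester on it. The step is the attack of an ortho heteroatom on an aryl alkyne bound to gold. As the drawing has it, C2-N3 forms, and Au1-C2 breaks. That builds a five-membered ring from N3, C2, C5 and the two benzene carbons between them, an indole skeleton. In the end drawing Au1 holds P4 and C5, N3 carries two hydrogens and a positive sign, and C2 keeps its methyl group. The alkene and the ester ride along untouched.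

The drawing leaves some things open. How far apart are C2 and N3 at the top of the path? Does the gold slide onto C5 as C2 lets go? How much of the triple bond is left at the transition state? Does P4-Au1-C5 stay in line? Now the shape, bond by bond. C2-N3 is 2.33 Å in the transition structure and 1.52 Å in the product form. Au1-C2 moves from 2.29 Å in the reactant form to 2.71 Å at the saddle point and to 3.05 Å in the product form. Au1-C5 moves from 2.29 Å in the reactant form to 2.11 Å in the transition structure and to 2.07 Å in the product form. C5-C2 is 1.26 Å in the transition state, against 1.23 Å in the reactant form and 1.33 Å in the product form. The angle Au1-C5-C2 is 75° in the reactant form, 104° at the saddle point and 126° in the product form. The angle P4-Au1-C5 is 177° at the saddle point and 180° in the product form.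

On to the energies. OrbMol v2 was fitted to ωB97M-V/def2-TZVPD; a small network trained at this level on like steps corrected the electronic energies. The system is a singly charged cation, treated without a counterion. Energies are gas-phase electronic energy, counted from the starting minimum. The step has to climb a 16.6 kcal/mol barrier. The path was traced from one initial conformer. The end lies 4.5 kcal/mol below the start. From the product form, the step faces a barrier of 21.1 kcal/mol for the way back. The electronic energies hold no zero-point energy. The earlier and later steps of the cycle were not calculated.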